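On the board we draw the two partners and what they become: `CCC[C:7](=[C:1]=[O:6])[C:5](C)=[O:8].C[C:4]#[C:3]C>>CCC[c:7]1[c:1](=[O:6])[c:3](C)[c:4](C)[o:8][c:5]1C`. Let us read the drawing slowly. C7 carries a propyl group and is joined to two carbons. One is C1, the central carbon of the ketene, with O6 on it. The other is C5, the carbon of an acetyl group, which bears a methyl group and O8. In the other partner, C3 and C4 are the alkyne carbons, and each of them bears a methyl group. Two bonds form, O8-C4 and C1-C3. In the product, O6 stays on C1 as a ring ketone, the propyl group stays on C7, and the methyl groups stay on C3, C4 and C5.

As drawn, from left to right, this step is a [4+2] cycloaddition of an alpha-oxoketene with an alkyne to a 4H-pyran-4-one.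

What would we say from the structures alone? The forecaster reasoned that the barrier would be set by an unactivated alkyne and by a ketene carbon already part of a cumulene. The forecaster reasoned that two strong new bonds would replace two pi bonds, and that relief of the cumulene and stabilisation of the new ring would add to the energy released.

So how high is the climb? Before we write any energy down, we agree on terms: unless something else is named, an energy here is an electronic energy at ωB97M-V/def2-TZVP on geometries from B3LYP-D3(BJ)/def2-SVP in the gas phase, and a barrier is counted from the complex of the two partners. The calculation gives a barrier of 26.6 kcal/mol in electronic energy above the complex of the two partners at ωB97M-V/def2-TZVP//B3LYP-D3(BJ)/def2-SVP in the gas phase. The blind forecast of 23.0 kcal/mol for the barrier in electronic energy above the complex of the two partners at ωB97M-V/def2-TZVP//B3LYP-D3(BJ)/def2-SVP in the gas phase was 3.6 kcal/mol too low.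

Now we walk along the kinds of energy for this one saddle point. With the vibrations' ground level included, we write a barrier of 26.8 kcal/mol in electronic energy with zero-point energy above the complex of the two partners at ωB97M-V/def2-TZVP//B3LYP-D3(BJ)/def2-SVP in the gas phase. The next entry on our board is a barrier of 25.6 kcal/mol in enthalpy above the complex of the two partners at ωB97M-V/def2-TZVP//B3LYP-D3(BJ)/def2-SVP in the gas phase. Then we come to a barrier of 29.8 kcal/mol in free energy (harmonic, 1 atm) above the complex of the two partners at ωB97M-V/def2-TZVP//B3LYP-D3(BJ)/def2-SVP in the gas phase. The treatment of low modes after Grimme gives each vibration an entropy between that of a harmonic oscillator and that of a free rotor, the closer to the rotor the softer the vibration, while zero-point energy and enthalpy stay harmonic. With that treatment we write a barrier of 28.5 kcal/mol in free energy (low modes after Grimme, 1 atm) above the complex of the two partners at ωB97M-V/def2-TZVP//B3LYP-D3(BJ)/def2-SVP in the gas phase. Now the standard state changes, and the board carries a barrier of 29.8 kcal/mol in free energy (harmonic, 1 M) above the complex of the two partners at ωB97M-V/def2-TZVP//B3LYP-D3(BJ)/def2-SVP in the gas phase and a barrier of 28.5 kcal/mol in free energy (low modes after Grimme, 1 M) above the complex of the two partners at ωB97M-V/def2-TZVP//B3LYP-D3(BJ)/def2-SVP in the gas phase.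

Next we keep the geometries and change the method. On the geometries optimised at B3LYP-D3(BJ)/def2-SVP, the saddle point's and those of the minima on both sides, the barrier in electronic energy above the complex of the two partners in the gas phase comes to 21.1 kcal/mol at B3LYP-D3(BJ)/def2-SVP, 19.6 kcal/mol at B3LYP-D3(BJ)/6-31G(d), 19.4 kcal/mol at PBE0-D3(BJ)/def2-SVP, 27.8 kcal/mol at ωB97X-D/def2-TZVP and 26.6 kcal/mol at ωB97M-V/def2-TZVP. Taking the row one entry at a time, going from B3LYP-D3(BJ)/def2-SVP to B3LYP-D3(BJ)/6-31G(d)//B3LYP-D3(BJ)/def2-SVP, in electronic energy in the gas phase, lowers the barrier, counted from the complex of the two partners, by 1.6 kcal/mol. Moving along, going from B3LYP-D3(BJ)/def2-SVP to PBE0-D3(BJ)/def2-SVP//B3LYP-D3(BJ)/def2-SVP, in electronic energy in the gas phase, lowers the barrier, counted from the complex of the two partners, by 1.7 kcal/mol. One entry on, going from B3LYP-D3(BJ)/def2-SVP to ωB97X-D/def2-TZVP//B3LYP-D3(BJ)/def2-SVP, in electronic energy in the gas phase, raises the barrier, counted from the complex of the two partners, by 6.6 kcal/mol.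

Where does the step lead? The calculation has a -58.1 kcal/mol reaction energy in electronic energy between the minima at the two ends of the path at B3LYP-D3(BJ)/def2-SVP in the gas phase. We also write a -54.0 kcal/mol reaction energy in electronic energy between the minima at the two ends of the path at ωB97M-V/def2-TZVP//B3LYP-D3(BJ)/def2-SVP in the gas phase. The blind forecast of -58.0 kcal/mol for the reaction energy in electronic energy between the minima at the two ends of the path at ωB97M-V/def2-TZVP//B3LYP-D3(BJ)/def2-SVP in the gas phase was 4.0 kcal/mol too low.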